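A: The forecaster saw only the drawn structures, the list of bonds that change, the level and the medium. It saw no energy, no length and no charge from the calculation. The reactant is `C=C(/[CH:4]=[CH:7]\O)[NH:3]C` and the product is `C=C1[CH-][C@@H](O)[N@@H+]1C`.

B: What do the drawings alone tell us?

A: N3 carries a methyl group and a hydrogen atom, and C7 carries the hydroxyl group. N3-C7 forms, so a ring closes. The product is drawn with a positive formal charge on N3 and a negative one on C4.

B: How did the forecast argue from there?

A: The forecaster reasoned that the lone pair on N3 is shared with the diene and should attack only weakly. It thought that the hydroxyl group would leave C7 with no pull on a nucleophile. The forecaster argued that closing a small ring would add to the cost. It reasoned that separated charges would find no support from a solvent in this medium. The forecaster concluded that the step should be strongly endothermic, and that the barrier should lie above typical pericyclic values.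

B: And the look of the saddle point?

A: The forecaster inferred that such an endothermic step would have a late transition state, and that the new bond would already be close to its final single-bond length there.

B: Then start with geometry. Where does the new bond stand?

A: The reacting atoms form a ring of four atoms at the saddle point. The optimised structure there has N3-C7 measuring 1.96 Å at the transition state, and at the other end one finds N3-C7 measuring 1.59 Å at the product end of the path. On that distance, the blind forecast of 1.80 Å for N3-C7 at the transition state was 0.16 Å too short.

B: What do the words bond order and charge mean in what comes next?

A: A note on definitions: charges are IAO charges and bond orders are Wiberg bond orders in the IAO basis, at B3LYP-D3(BJ)/def2-SVP. The calculation finds a bond order of 0.47 for N3-C7 at the transition state and a bond order of 1.22 for C7-C4.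

B: Do the charges on the two joining atoms move?

A: For the nitrogen atom there is N3 with a charge of -0.36 e at the reactant end of the path, then N3 with a charge of -0.24 e at the transition state. The carbon atom appears as C7 with a charge of 0.09 e at the reactant end of the path and as C7 with a charge of 0.24 e at the transition state.

B: How far along is the new bond, and how is the path shaped?

A: In the computed path, the path runs in one stage, and N3-C7 stands at 59% of its change in bond order at the transition state. The blind forecast that the transition state would be late does not hold: the saddle point is central.

B: Now the energies. By which convention?

A: The convention is this: what follows is electronic energy at M06-2X/def2-TZVP on geometries from B3LYP-D3(BJ)/def2-SVP in the gas phase wherever nothing else is named, with each barrier counted from the minimum at the reactant end of the path. The two ends of the path are separated by a reaction energy of 50.7 kcal/mol in electronic energy between the minima at the two ends of the path at M06-2X/def2-TZVP//B3LYP-D3(BJ)/def2-SVP in the gas phase.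

B: How high is the climb?

A: One other functional yields a barrier in electronic energy above the minimum at the reactant end of the path at ωB97M-V/def2-TZVP//B3LYP-D3(BJ)/def2-SVP in the gas phase that comes to 61.8 kcal/mol. The reference value is a barrier in electronic energy above the minimum at the reactant end of the path at M06-2X/def2-TZVP//B3LYP-D3(BJ)/def2-SVP in the gas phase that comes to 63.6 kcal/mol. Set against that value, the blind forecast of 58.0 kcal/mol for the barrier in electronic energy above the minimum at the reactant end of the path at M06-2X/def2-TZVP//B3LYP-D3(BJ)/def2-SVP in the gas phase was 5.6 kcal/mol too low.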